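Note to self on this one. The forecaster could see the structures, the bonds that change, the level and the medium; it saw no number of the calculation, neither an energy nor a length. The step as drawn:

`c1ccc(c(c1)Cl)-c1nnc(N2CC[C:2](=[CH:6]C2)[O:4][CH2:1][CH:7]=[CH2:8])cc1>>Clc1c(-c2nnc(cc2)N2CC[C:2](=[O:4])[C@H:6]([CH2:8][CH:7]=[CH2:1])C2)cccc1`

Reading the drawing: in the reactant O4 carries an allyl chain through C1, with C7 in the middle and C8 at the other end. O4 sits on C2, and C2 is double-bonded to C6 inside a six-membered ring that holds one nitrogen. That nitrogen bears the pyridazine ring, and the chlorophenyl group hangs on the pyridazine. In the product C8-C6 forms and C1-O4 breaks. O4-C2 becomes double and C2-C6 becomes a single bond. C7-C1 becomes double and C8-C7 falls to a single bond.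

As drawn, the step is the Claisen rearrangement of an allyl enol ether.

The forecaster reasoned that a new carbonyl group would make the step strongly exothermic. It thought the transition state should then lie early, with bond breaking ahead of bond making. It expected the carbon-oxygen bond to be stretched well past its normal length and the new carbon-carbon bond to be long. The forecaster assumed that the ring methylene on C6 would push that forming bond slightly longer. For the barrier, the forecaster reasoned from the parent reaction. It expected the alkyl chain at C2 to lower the barrier slightly. It also expected the method to give slightly high values.

The neural network potential OrbMol v2 yielded both geometries and energies. Counting starts at the reactant-side minimum, in gas-phase electronic energy, save where noted.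

The computation gives a 28.5 kcal/mol barrier. The blind guess of 29.0 kcal/mol for the barrier lies 0.5 kcal/mol over the calculated value. Next comes a reaction energy of -20.7 kcal/mol from the first minimum to the last. The path was followed from one starting conformer.

Now the bonds themselves. Bond orders are Wiberg values, by GFN2-xTB. The enol side carries C2-C6 with a bond order of 1.46 in the transition state and O4-C2 with a bond order of 1.35. The allyl side carries C7-C1 with a bond order of 1.35 and C8-C7 with a bond order of 1.56. The bonds drawn as forming and breaking carry C8-C6 with a bond order of 0.33 and C1-O4 with a bond order of 0.49.

On to the lengths, with the breaking bond: the optimised structures have C1-O4 at 1.43 Å at the path's reactant end and C1-O4 at 1.85 Å at the saddle. The guess of 1.95 Å for C1-O4 is 0.10 Å longer than the calculated value. The forming bond shows C8-C6 at 1.54 Å in the path's last minimum and C8-C6 at 2.21 Å at the saddle. The forecast of 2.30 Å for C8-C6 is 0.09 Å longer than the calculated value. The potential was trained to match ωB97M-V with def2-TZVPD. To match DFT on like steps, the energy of the saddle point was lowered by three tenths of a kcal/mol.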